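`C[CH:1]1[CH2:2][C-:3]=[NH+:8][CH:9]1O`

The bonds that change lie in a ring of five atoms: C1, C2, C3, N8 and C9. In the reactant `C[CH:1]1[CH2:2][C-:3]=[NH+:8][CH:9]1O` this is the whole ring of the molecule. C1 bears a methyl group and is joined to the methylene carbon C2 on one side and to C9 on the other. C9 bears a hydroxyl group and is joined to N8. N8 carries a hydrogen and a formal positive charge, and its neighbour C3 carries the formal negative charge and closes the ring to C2.

The products are two separate molecules, `[C:3](=[NH:8])=[CH2:2]` and `C/[CH:1]=[CH:9]/O`. Reading the labels across the arrow shows what has to happen. C1-C2 breaks and C9-N8 breaks, so the ring is cut in two places and falls into a fragment of three atoms, C2, C3 and N8, and a fragment of two ring atoms, C1 and C9, which keep the methyl and the hydroxyl group. The single bond C9-C1 rises to a double bond, and so does C2-C3; the formal charges on C3 and N8 are gone in the products.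

Three questions are open. Are the two cuts made in one passage over a single summit? Which of the two breaking bonds goes ahead of the other? Where on the way does the transition state lie, and how high is it?

The way to the answers is to walk along the reaction path from the reactant end to the product end and to watch the two breaking bonds. Two conventions are needed for that: by bond order is meant the Wiberg bond order in the IAO basis, and energies are given in electronic energy at B3LYP-D3(BJ)/def2-SVP in the gas phase, unless something else is named, and a barrier is counted from the minimum at the reactant end of the path.

The place to begin is close to the reactant end, where both ring bonds can be inspected side by side. The calculation gives that at 2% of the stretch of the path in which the bonds change the electronic energy at B3LYP-D3(BJ)/def2-SVP in the gas phase is 5.5 kcal/mol above the minimum at the reactant end of the path, with C1-C2 at 1.57 Å (bond order 0.96), C9-N8 at 1.65 Å (0.82).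

As for the shape of the whole route, the path has a single stage. As for the sequence of the two cuts, along the path C9-N8 changes before C1-C2. The calculation places each cut on the route: C9-N8 is half changed at 38% of the stretch of the path in which the bonds change, and C1-C2 is half changed at 61% of that stretch.

The summit is the next thing to locate. According to the calculation, the transition state comes at 62% of that stretch, and judged by how far the bond changes have come, the transition state is late. For the height of the summit the calculation gives a barrier of 39.3 kcal/mol in electronic energy above the minimum at the reactant end of the path at B3LYP-D3(BJ)/def2-SVP in the gas phase. A second treatment of the same geometries gives a barrier of 49.1 kcal/mol in electronic energy above the minimum at the reactant end of the path at ωB97M-V/def2-TZVP//B3LYP-D3(BJ)/def2-SVP in the gas phase.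

What remains is the far side of the summit, where the question is how much bonding is still left between the two fragments. There the calculation gives that at 77% of the stretch of the path in which the bonds change the electronic energy at B3LYP-D3(BJ)/def2-SVP in the gas phase is 36.3 kcal/mol above the minimum at the reactant end of the path, with C1-C2 at 2.24 Å (bond order 0.24), C9-N8 at 2.45 Å (0.13).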